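Notes to self on this step, reactants and product as drawn: `c1(nc(c(c(C)n1)/[CH:2]=[CH:5]/C(N[C@H]([C@@H](O)C)[C@H]1O[C@H](SC)[C@@H](O)[C@H]([C@@H]1O)O)=O)O)O.[CH:4]1=[CH:8][CH:9]=[CH:6]C1>>[C@H]1(O)[C@@H](O)[C@@H]([C@H](O[C@@H]1SC)[C@@H]([C@@H](O)C)NC(=O)[C@H:5]1[C@H:6]2[CH:9]=[CH:8][C@@H:4]([C@@H:2]1c1c(O)nc(O)nc1C)C2)O`

First thought: the forecaster judged the alkene to be a weak partner for the diene. The forecaster reasoned that an amide carbonyl should accept less than an ester or ketone carbonyl because the nitrogen lone pair feeds into it. The forecaster argued that the dihydroxypyrimidine ring on C2 would add electron density to the alkene. The forecaster expected conjugation with that ring to be lost at the transition state. The forecaster pictured the ring with its methyl and hydroxyl ortho groups twisting out of line and getting in the diene's way. The forecaster concluded that the barrier should lie above that of a simple acrylamide. The reactive diene should hold it down, in the forecaster's view.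

The forecaster reasoned that three effects would bear on the new bonds. The carbonyl should favour earlier bond formation at C2. The ortho-substituted ring should resist close approach at C2. The forecaster thought the ring could stabilize developing charge or radical character at C2 if C5 bonded first. The forecaster judged C5 more accessible with only the amide group on it. These effects should largely offset each other. The forecaster judged that the ring at C2 would tip the balance slightly. The forecaster expected a mildly asynchronous transition state with C5-C6 somewhat shorter and C2-C4 longer.

As drawn, the step is a Diels-Alder reaction.

Reading the drawn sides: C2 bears the pyrimidine ring and C5 bears the amide carbonyl. C2-C4 and C5-C6 form, C5-C2 turns into a single bond, C8-C9 rises to a double bond, and C4-C8 and C9-C6 drop to single bonds.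

Both geometries and energies were obtained with OrbMol v2, a neural network potential. The potential imitates ωB97M-V with def2-TZVPD. Geometries and energies both include a correction from a small network taught on similar steps at the potential's target DFT level. The scale is gas-phase electronic energy, from the complex of both partners.

How high is the step? The calculation puts it at a 23.0 kcal/mol barrier. The blind forecast of 23.0 kcal/mol for the barrier is exactly the calculated value. For the overall step there is an energy of reaction of -16.9 kcal/mol from start to end of the path. A single conformer and arrangement of the partners was followed, and a lower one may exist.

Next, the saddle point itself. GFN2-xTB yielded both the charges and the Wiberg bond orders. The two forming bonds show C2-C4 with a bond order of 0.35 in the transition state and C5-C6 with a bond order of 0.32. The bond between the alkene carbons shows C5-C2 with a bond order of 1.41. In the diene part the picture has C4-C8 with a bond order of 1.45, C8-C9 with a bond order of 1.42 and C9-C6 with a bond order of 1.45.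

Now the distances. On the product side the new bonds appear as C2-C4 measuring 1.57 Å at the path's end and C5-C6 measuring 1.57 Å at the path's product end. The computed saddle point shows C2-C4 at 2.16 Å. The guess of 2.27 Å for C2-C4 is 0.11 Å longer than the calculated value. The partner bond there shows a C5-C6 distance of 2.21 Å in the transition structure. The forecast of 2.17 Å for C5-C6 is 0.04 Å shorter than the calculated value. The carbonyl group on the alkene lies under the diene (endo), and the other approach is not told here.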